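`[BH3-:8][NH3+:5].COC[C:6](c1ccccc1F)=[O:7]`

Start with what stays the same in both reactions. One partner is always `[BH3-:8][NH3+:5]`, and the other always carries a methoxymethyl chain and a carbonyl group, C6 double-bonded to O7. Here is the whole step for one of the two: `[BH3-:8][NH3+:5].COC[C:6](c1ccccc1F)=[O:7]>>[BH2:8][NH2:5].COC[C@H:6](c1ccccc1F)[OH:7]`. Read the drawing with me. H8 passes from B8 to C6, and H5 passes from N5 to O7. So H8-C6 and H5-O7 form, B8-H8 and H5-N5 break, and C6-O7 drops to a single bond.

What is changed, then? One thing only: the position of a fluorine. In `COC[C:6](c1ccccc1F)=[O:7]` it stands on the ring carbon beside the one bound to C6, and in `COC[C:6](c1ccc(F)cc1)=[O:7]` it stands on the ring carbon opposite. The ring is bonded directly to C6, an atom that gains a bond in this step, and the fluorine sits out on that ring.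

You have three questions to keep in mind. Does the position of the fluorine change the barrier? Does it change how far each bond has come at the transition state? And where does each reaction end?

Take the barrier. What follows is electronic energy at ωB97M-V/def2-TZVP on geometries from B3LYP-D3(BJ)/def2-SVP in the gas phase wherever nothing else is named, with each barrier counted from the separated molecules. As computed, from the 4-fluorophenyl member to the 2-fluorophenyl member the barrier in electronic energy above the separated molecules at ωB97M-V/def2-TZVP//B3LYP-D3(BJ)/def2-SVP in the gas phase goes down by 1.1 kcal/mol, from 6.9 kcal/mol to 5.8 kcal/mol.

Now look at each transition state. The bond orders are of Wiberg's kind, in the IAO basis, at B3LYP-D3(BJ)/def2-SVP. The changed group is bonded to C6. Start there, then: how does the new bond H8-C6 stand against B8-H8, the bond that supplies its hydrogen? At the transition state of the 2-fluorophenyl member, B8-H8 and H8-C6 are about equally far along, and B8-H8 and H8-C6 are about equally far along at the transition state of the 4-fluorophenyl member.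

What about the other hydrogen, on its way from N5 to O7? At the transition state of the 2-fluorophenyl member, H5-O7 and H5-N5 are about equally far along, and H5-O7 and H5-N5 are about equally far along at the transition state of the 4-fluorophenyl member.

And how do the two hydrogens compare with each other? At the transition state of the 2-fluorophenyl member, H5-N5 is less advanced than B8-H8, and B8-H8 is further along than H5-N5 at the transition state of the 4-fluorophenyl member. For the 4-fluorophenyl member the calculation adds that at the transition state of the 4-fluorophenyl member, B8-H8 is further along than H5-O7.

Where on the path do these saddle points lie? The transition state is early in both members. Now set the two side by side: the two members are about the same in the H5-O7 distance, the H8-C6 distance, the H5-N5 distance, the B8-H8 distance, the mean share of their change in bond order that the four forming and breaking bonds have made and the synchronicity, all at the transition state.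

Where does the step end? For the two end points, the calculation has it that the reaction energy in electronic energy between the separate, relaxed molecules of the two sides at ωB97M-V/def2-TZVP//B3LYP-D3(BJ)/def2-SVP in the gas phase for the 4-fluorophenyl member, -20.8 kcal/mol, is higher than that for the 2-fluorophenyl member, -24.8 kcal/mol.

One further comparison remains, and you can set it beside the first barrier comparison and judge for yourself how far the effect hangs on the method. In the calculation, the barrier in electronic energy above the separated molecules at B3LYP-D3(BJ)/def2-SVP in the gas phase for the 4-fluorophenyl member, 1.5 kcal/mol, is higher than that for the 2-fluorophenyl member, -0.3 kcal/mol.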